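`C/[CH:7]=[C:6](/[C:2](=[OH+])[CH:1]=[CH2:4])[O:8]C`

Which bonds have to be made, and which have to give way, among C4, C7, C1 and C6? Read them off the reaction as drawn: `C/[CH:7]=[C:6](/[C:2](=[OH+])[CH:1]=[CH2:4])[O:8]C>>C[C@@H:7]1[CH2:4][CH+:1][C:2](O)=[C:6]1[O:8]C`. The step drawn here, read from left to right, is a Nazarov cyclisation.

Look at the left side, `[CH2:4]=[CH:1][C:2](=[OH+])/[C:6](=[CH:7]/C)[O:8]C`. What is it? It is a ketone with a proton on its oxygen. The carbonyl carbon is C2, and the oxygen on it carries a hydrogen and the formal positive charge. Two alkene arms hang on C2. The first arm is C1 and C4: C1 carries one hydrogen, and C4 is a methylene end. The second arm is C6 and C7: C6 carries a methoxy group through O8, and C7 carries one hydrogen and a methyl group. Follow the chain from one end to the other and you pass C4, C1, C2, C6 and C7. The atoms that meet in this step are the two outer ones of that chain.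

Now the right side, `C[O:8][C:6]1=[C:2](O)[CH+:1][CH2:4][C@H:7]1C`. What do you find there? The product contains a ring of five members, all of them carbon. Walk round it and you meet C7, C4, C1, C2 and C6, and then C7 again. So what has happened to the bonds? One new bond appears: C4-C7 forms, and it closes the ring. C4-C1 drops to a single bond. C6-C7 drops to a single bond. Nothing breaks outright, and each atom of the chain stays joined to its old neighbours.

What do the reacting atoms carry now? C4 is a methylene group of the ring. C7 keeps its methyl group and its hydrogen, and it has become a stereocentre, with C4, C6, the methyl carbon and the hydrogen as its four neighbours. Where is the methoxy group? It stays on C6, next to C7. The drawn carbon-carbon double bond of the product lies between the two ring atoms that carry oxygen. C2 carries a hydroxyl group with a neutral oxygen. C1 keeps its one hydrogen and now has the formal positive charge.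

How far a bond has come means the share that it has made of its change in Wiberg bond order between the path's two ends; energies are electronic, at B3LYP-D3(BJ)/def2-SVP, in the gas phase, counted from the minimum at the reactant end of the path. The barrier comes to 8.6 kcal/mol, the reaction energy to -24.6 kcal/mol. The saddle point has C4-C7 at 2.33 Å (bond order 0.33). The 134 steps of its class, computed alike, have a median of 40% for how far the forming bond has come at the saddle point, and eight of ten lie between 33% and 50%; here it is 30%: this step lies under the lower end of that span. These steps split at their median reaction energy, -5.8 kcal/mol: the half with the lower reaction energies has its saddle points at a median of 36%, the other half at 46%: in this class the bonds have come less far at the saddle points of the steps with the lower reaction energies; this step is of the half with the lower reaction energies. Its class beside two others computed alike, in the order of their median reaction energies; each gives that median and the median of how far the bonds have come at the saddle points: 222 steps of the kind a Curtius rearrangement: -47.6 kcal/mol, 34%; 35 steps of the kind a 1,3-dipolar cycloaddition of a nitrile oxide to an imine: -33.2 kcal/mol, 24%; this step's own class, 134 steps: -5.8 kcal/mol, 40%. Within 10 points of the median of this step's class: there lie eight of ten or more of its steps, and so much a next step of the class has to allow for; less far the lower that next step's reaction energy. At the more reliable ωB97M-V/def2-TZVP the median reaction energy for the Curtius rearrangement would be about -56 kcal/mol in place of -47.6 kcal/mol.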